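How high is the barrier of this step, and how close did the blind forecast come?

Begin with what the forecaster could see, and what not. It saw the structures, the bonds that change, the level and the medium. It saw no number of the calculation.

The reaction as drawn is `Fc1ccc([C:9](=[O:1])[SiH3:8])cc1>>Fc1ccc([C:9][O:1][SiH3:8])cc1`. The step drawn here, read from left to right, is a 1,2-shift of silicon from carbon to oxygen in an acylsilane. On the left, C9 carries O1 by a double bond, Si8 by a single bond, and the fluorinated ring. On the right, Si8 is bonded to O1, and C9 is bonded to O1 and the ring. So Si8-O1 forms, Si8-C9 breaks, and C9-O1 drops to a single bond.

From there the forecaster reasoned forward. It pictured silicon bridging C9 and O1 at the transition state. It argued that silicon's strong liking for oxygen would pay for part of the cost of disrupting the carbonyl double bond and making a carbene at C9. The forecaster expected the oxygen lone pair and the aryl ring to help that carbene, but it judged that the product should still lie uphill of the reactant. The transition state should then come only after a fair stretch of the bond to carbon and a considerable approach of silicon to oxygen. Silicon should sit almost symmetrically between the two atoms. The forecaster reasoned that breaking and making would be about equally advanced, and it concluded that the transition state would be central.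

Now the height of the climb. What follows is electronic energy at ωB97M-V/def2-TZVP on geometries from B3LYP-D3(BJ)/def2-SVP in the gas phase wherever nothing else is named, with each barrier counted from the reactant at its lowest located minimum. For this step the calculation gives a 27.9 kcal/mol barrier in electronic energy above the reactant at its lowest located minimum at ωB97M-V/def2-TZVP//B3LYP-D3(BJ)/def2-SVP in the gas phase. The blind forecast of 31.0 kcal/mol for the barrier in electronic energy above the reactant at its lowest located minimum at ωB97M-V/def2-TZVP//B3LYP-D3(BJ)/def2-SVP in the gas phase came out 3.1 kcal/mol too high.

Next, the bond that goes. The optimised path has Si8-C9 at 1.95 Å at the reactant end of the path and Si8-C9 at 2.05 Å at the transition state. The forecast of 2.25 Å for Si8-C9 came out 0.20 Å too long.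

On the oxygen side, the calculation places Si8-O1 at 1.73 Å at the product end of the path and Si8-O1 at 1.82 Å at the transition state. The forecast of 1.92 Å for Si8-O1 came out 0.10 Å too long, which counts as a hit.

What does the saddle point look like beyond its distances? It has a single imaginary frequency of 121i cm-1, and Si8-C9 makes up 72% of the stretching of the two forming and breaking bonds in the imaginary mode. The partner figure for the new bond is this: Si8-O1 makes up 28% of the stretching of the two forming and breaking bonds in the imaginary mode.

Then come the electrons. The charges are IAO charges and the bond orders are of Wiberg's kind, in the IAO basis, at B3LYP-D3(BJ)/def2-SVP. Silicon appears as Si8 with a charge of 0.54 e at the reactant end of the path and Si8 with a charge of 0.81 e at the transition state. The oxygen appears as O1 with a charge of -0.39 e at the reactant end of the path and O1 with a charge of -0.48 e at the transition state. The carbon appears as C9 with a charge of 0.13 e at the reactant end of the path and C9 with a charge of 0.02 e at the transition state.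

How far have the bonds come at the saddle point? The computed structure has a bond order of 0.46 for Si8-O1, a bond order of 0.49 for Si8-C9 and a bond order of 1.50 for C9-O1. Si8-O1 has made 64% of its change in bond order, and Si8-C9 has made 51% of its change in bond order. On average the two forming and breaking bonds stand at 57% of their change in bond order, with a synchronicity of 0.88 at the transition state. The blind forecast that the transition state would be central holds: the transition state is central.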